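In `C=[C:2]([C:6](C)=O)/[C:5](N)=[N:8]/C>>C=[C:2]=[C:5](N)[N:8](C)[C:6](C)=O`, the carbon C2 carries two groups besides its link to C5: a methylene group, joined to it by a double bond, and an acetyl group, joined through its carbonyl carbon C6. Next to it, C5 carries an amino group and is double-bonded to N8, and N8 bears a methyl group. A class means here the same pattern of bonds that form, break or change their order, between the same elements; its members are steps of two public data sets, computed anew.

The starting molecule is an amidine attached to an alkene carbon: C5, N8 and the amino nitrogen make up the amidine, and C2 with its methylene group makes up the alkene. C6 is a ketone carbon that holds a methyl group and a carbonyl oxygen, and its third neighbour is C2. As drawn, N8 carries no hydrogen, and its methyl group is its one substituent. C2 and C5 carry no hydrogen either. C2 and N8 are both bonded to C5, and neither is bonded to the other.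

The step passes the acetyl group from carbon to nitrogen. C6 keeps its methyl group and its oxygen and changes one neighbour: C6-C2 breaks and C6-N8 forms. At the saddle point the reacting atoms C2, C5, N8 and C6 form a ring of four atoms. Two bond orders change as well: C5-N8 drops to a single bond and C5-C2 rises to a double bond. The amino group, the methyl group on N8 and the methylene group keep their bonds as drawn.

The product is an allene: C2 now has double bonds to the methylene carbon and to C5, and C5 bears the amino group and N8. N8 is now an amide nitrogen, holding the acetyl group and its methyl group.

Gas phase, electronic energies, barriers from the minimum at the reactant end of the path; the geometries come from B3LYP-D3(BJ)/def2-SVP. Between B3LYP/def2-SVP and B3LYP-D3(BJ)/def2-SVP this step's barrier moves by +0.2 kcal/mol: from 42.0 kcal/mol to 42.2 kcal/mol. Of its class 282 steps are computed alike: for them that move has a median of -0.1 kcal/mol, and eight of ten lie between -0.8 kcal/mol and +0.5 kcal/mol: this step lies inside that span. The class's median move, -0.1 kcal/mol, is small: what counts on a next step of this class computed alike is the allowance: the barrier at B3LYP/def2-SVP with the median added came within 0.7 kcal/mol of the barrier at B3LYP-D3(BJ)/def2-SVP in eight of ten or more of these steps. This step's own sum, 41.9 kcal/mol, misses its barrier at B3LYP-D3(BJ)/def2-SVP by 0.3 kcal/mol: within the allowance; with nothing added the two barriers lie 0.2 kcal/mol apart; this step is itself among the 282 steps counted.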